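Which bonds change in this step, and what can I carry from it to a further step of its class?

Start with the drawing, and with the groups at the reacting atoms: `C[C:1]([N+](=O)[O-])=[CH2:3].Fc1cc(F)cc([C:5](=[O:7])[O:2][OH:9])c1>>C[C@:1]1([N+](=O)[O-])[CH2:3][O:9]1.Fc1cc(F)cc([C:5]([OH:7])=[O:2])c1`. The step drawn here, read from left to right, is an epoxidation of an alkene by a peracid (the Prilezhaev reaction).

Take the left side one molecule at a time. In `[CH2:3]=[C:1](C)[N+](=O)[O-]`, C1 carries a methyl group and a nitro group, and a double bond joins it to C3, a methylene end. The nitrogen of the nitro group is drawn with a formal positive charge and one of its oxygens with a formal negative charge. The partner, `[O:7]=[C:5]([O:2][OH:9])c1cc(F)cc(F)c1`, is the peracid: a benzene ring with two fluorine atoms, each meta to the ring carbon that bears C5. C5 holds the carbonyl oxygen O7 and a single bond to O2, and O2 is linked to O9, which carries H9.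

On the right stand two molecules. The first, `C[C@]1([N+](=O)[O-])CO1`, is an epoxide, a three-membered ring of two carbons and one oxygen. The second, `O=C(O)c1cc(F)cc(F)c1`, is the carboxylic acid of the same fluorinated ring.

Now the atoms. O9 passes from O2 to the alkene carbons: C3-O9 and C1-O9 are new bonds, O9-O2 breaks, and C3-C1 drops to a single bond. H9 passes from O9 to O7: O9-H9 breaks and H9-O7 forms. C5-O7 drops to a single bond, and O2-C5 rises to a double bond. In the epoxide, C1 bears four different partners, and it is drawn with one defined configuration.

All energies are electronic energies in the gas phase; each reaction energy is taken between the separate, relaxed molecules of the two sides; the geometries come from B3LYP-D3(BJ)/def2-SVP and stay the same at both levels. At B3LYP-D3(BJ)/def2-SVP this step's reaction energy is -48.7 kcal/mol; at ωB97M-V/def2-TZVP it is -50.8 kcal/mol; the shift is -2.1 kcal/mol. In this class, with 503 steps counted, the shift has its median at -2.0 kcal/mol; -2.8 kcal/mol to -1.4 kcal/mol holds eight of ten; this step is among those counted and lies inside that span. As to a further step of the class, the class's rule gives its reaction energy at ωB97M-V/def2-TZVP as the one at B3LYP-D3(BJ)/def2-SVP less 2.0 kcal/mol; the margin is 0.8 kcal/mol (how far the span above reaches from its median); what the margin covers is the shift's spread among the counted steps, not the error of either level. On this step: -48.7 kcal/mol less 2.0 kcal/mol gives -50.7 kcal/mol, against -50.8 kcal/mol at ωB97M-V/def2-TZVP, a gap of 0.1 kcal/mol, inside the margin.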